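`O=c1o[cH:3][cH:7][cH:9][c:8]1C(F)(F)F.C[C:2]#[C:1]C=O`

Two new single bonds have to be made in this step, C8-C1 and C3-C2, and nothing has to be broken outright. The partners are the ring compound `O=c1o[cH:3][cH:7][cH:9][c:8]1C(F)(F)F` and the alkyne `C[C:2]#[C:1]C=O`. In the six-membered ring, C8 bears the trifluoromethyl group and stands next to the ring carbonyl carbon, while C3 carries a hydrogen and is bonded to the ring oxygen. Between them run C9 and C7, so the four carbons C8, C9, C7 and C3 make up a chain of alternating double and single bonds as drawn. In the alkyne, C1 carries the aldehyde group and C2 the methyl group. When the two ends of the chain are joined to C1 and C2, C8-C9 drops to a single bond, C7-C3 drops to a single bond, and C9-C7 rises to a double bond. The triple bond C1-C2 is left as a double bond. The product `C[C:2]1=[C:1](C=O)[C@@:8]2(C(F)(F)F)C(=O)O[C@@H:3]1[CH:7]=[CH:9]2` is bicyclic, with the ester unit as a bridge from C8 to C3.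

The saddle point and the minima on both sides of it were optimised at B3LYP-D3(BJ)/def2-SVP in the gas phase; each other level enters as a single point on these structures. Two questions are open. How high is the barrier at the geometry's own level? What does each of the other levels make of it?

A convention is needed for the energies: unless something else is named, an energy here is an electronic energy at B3LYP-D3(BJ)/def2-SVP in the gas phase, and a barrier is counted from the separated molecules. For the climb to the saddle point, with the saddle point and the minima on both sides kept as optimised at B3LYP-D3(BJ)/def2-SVP, the barrier in electronic energy above the separated molecules in the gas phase comes to 19.6 kcal/mol at B3LYP-D3(BJ)/def2-SVP, 29.7 kcal/mol at B3LYP/def2-SVP and 23.4 kcal/mol at ωB97X-D/def2-SVP.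

The reaction energies are a separate matter. The geometry's own level yields a reaction energy in electronic energy between the separate, relaxed molecules of the two sides at B3LYP-D3(BJ)/def2-SVP in the gas phase that comes to -37.5 kcal/mol. The second level in the series has a reaction energy in electronic energy between the separate, relaxed molecules of the two sides at B3LYP/def2-SVP//B3LYP-D3(BJ)/def2-SVP in the gas phase that comes to -26.6 kcal/mol. The third level returns a reaction energy in electronic energy between the separate, relaxed molecules of the two sides at ωB97X-D/def2-SVP//B3LYP-D3(BJ)/def2-SVP in the gas phase that comes to -43.4 kcal/mol.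

How far apart do the barriers stand? Set against B3LYP-D3(BJ)/def2-SVP, B3LYP/def2-SVP//B3LYP-D3(BJ)/def2-SVP raises the barrier, counted from the separated molecules, by 10.1 kcal/mol, both in electronic energy in the gas phase. Set against B3LYP-D3(BJ)/def2-SVP, ωB97X-D/def2-SVP//B3LYP-D3(BJ)/def2-SVP raises the barrier, counted from the separated molecules, by 3.8 kcal/mol, both in electronic energy in the gas phase.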